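I start with what is drawn. The step is `Cc1cc(-c2ccc(C#N)cc2)c[c:8]([N:5]=[N+:1]=[N-:9])[n:3]1>>Cc1cc(-c2ccc(C#N)cc2)c[c:8]2[n:5][n:1][n:9][n:3]12`. The azide group sits on C8. C8 belongs to a six-membered ring and is bonded to the ring nitrogen N3. The other ring neighbour of N3 is the carbon with the methyl group. The ring carbon opposite N3 carries a phenyl ring, and that phenyl ring has a cyano group para to the bond between the two rings.

Now the azide chain. It runs from C8 through N5 and N1 to N9. N1 has a formal plus charge and N9 a formal minus charge. N3 stands next to C8, and N5 stands next to C8 too. On the right of the arrow, N9 is bonded to N3. I commit to that: N3-N9 is the bond that forms. The new ring is five-membered and holds four nitrogens and one carbon, and it shares an edge with the six-membered ring. The product as drawn carries no formal charges. The methyl group and the cyano-bearing phenyl ring stay as drawn.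

As drawn, from left to right, this step is an azide-tetrazole ring closure.

Three questions are open. How high is the saddle point on the way to that ring? How far does that number differ from level to level? Where does the product lie against the reactant?

The saddle point and the minima on both sides were optimised at B3LYP-D3(BJ)/def2-SVP. Every other level is a single point on those geometries. Unless something else is named, barriers are counted from the reactant at its lowest located minimum and given in electronic energy, in the gas phase, at B3LYP-D3(BJ)/def2-SVP.

I take the shifts before the barriers. I hold the functional and swap the basis set.

In electronic energy in the gas phase, the change from B3LYP-D3(BJ)/def2-SVP to B3LYP-D3(BJ)/6-31G(d)//B3LYP-D3(BJ)/def2-SVP lowers the barrier, counted from the reactant at its lowest located minimum, by 2.7 kcal/mol.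

Another basis set comes next, under that same functional.

In electronic energy in the gas phase, the change from B3LYP-D3(BJ)/def2-SVP to B3LYP-D3(BJ)/def2-TZVP//B3LYP-D3(BJ)/def2-SVP moves the barrier, counted from the reactant at its lowest located minimum, by 0.1 kcal/mol: the two values count as about the same.

Now a different functional, with a different basis set as well.

In electronic energy in the gas phase, the change from B3LYP-D3(BJ)/def2-SVP to M06-2X/6-31G(d)//B3LYP-D3(BJ)/def2-SVP moves the barrier, counted from the reactant at its lowest located minimum, by 0.8 kcal/mol: the two values count as about the same.

The last level keeps the basis set of the geometry's own level and changes the functional.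

In electronic energy in the gas phase, the change from B3LYP-D3(BJ)/def2-SVP to PBE0-D3(BJ)/def2-SVP//B3LYP-D3(BJ)/def2-SVP moves the barrier, counted from the reactant at its lowest located minimum, by 0.3 kcal/mol: the two values count as about the same.

With the shifts written down, I turn to the heights themselves, in the same order.

On the geometries optimised at B3LYP-D3(BJ)/def2-SVP, the saddle point's and those of the minima on both sides, the barrier in electronic energy above the reactant at its lowest located minimum in the gas phase comes to 19.9 kcal/mol at B3LYP-D3(BJ)/def2-SVP, 17.2 kcal/mol at B3LYP-D3(BJ)/6-31G(d), 20.0 kcal/mol at B3LYP-D3(BJ)/def2-TZVP, 20.7 kcal/mol at M06-2X/6-31G(d) and 20.2 kcal/mol at PBE0-D3(BJ)/def2-SVP.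

Now the product against the reactant, level by level. I begin with a -0.2 kcal/mol reaction energy at B3LYP-D3(BJ)/def2-SVP in the gas phase, in electronic energy, between the reactant and the product, each at its lowest located minimum. The next entry is a -3.5 kcal/mol reaction energy at B3LYP-D3(BJ)/6-31G(d)//B3LYP-D3(BJ)/def2-SVP in the gas phase, in electronic energy, between the reactant and the product, each at its lowest located minimum. Then I note a 0.3 kcal/mol reaction energy at B3LYP-D3(BJ)/def2-TZVP//B3LYP-D3(BJ)/def2-SVP in the gas phase, in electronic energy, between the reactant and the product, each at its lowest located minimum. After that the calculation has a -6.4 kcal/mol reaction energy at M06-2X/6-31G(d)//B3LYP-D3(BJ)/def2-SVP in the gas phase, in electronic energy, between the reactant and the product, each at its lowest located minimum. I close with a -4.5 kcal/mol reaction energy at PBE0-D3(BJ)/def2-SVP//B3LYP-D3(BJ)/def2-SVP in the gas phase, in electronic energy, between the reactant and the product, each at its lowest located minimum. Outside that comparison, for steps of this kind the more reliable ωB97M-V/def2-TZVP puts the reaction energy about 6 kcal/mol lower than B3LYP-D3(BJ)/def2-TZVP does, which would make it about -6 kcal/mol for this step. In electronic energy the step is therefore downhill, not uphill.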